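On seeing the structures the forecaster thought of the six-membered ring as four carbons that should reach out to a two-carbon partner. The structures are these: `COC(=O)[c:4]1c(=O)o[cH:9][cH:7][cH:1]1.C/[CH:6]=[CH:5]/Cl>>COC(=O)[C@@:4]12C(=O)O[C@@H:9]([CH:7]=[CH:1]1)[C@H:5](Cl)[C@H:6]2C`. The step drawn here, read from left to right, is a Diels-Alder reaction of a 2-pyrone with an alkene. Partner A is `COC(=O)[c:4]1[cH:1][cH:7][cH:9]oc1=O`, which bears C1, C4, C7 and C9, and partner B is `C/[CH:6]=[CH:5]/Cl`, which bears C5 and C6.

In the ring, C4 carries the ester group and stands next to the ring carbonyl carbon. C9 carries a hydrogen and is bonded to the ring oxygen. On the open-chain molecule, C5 bears the chlorine and C6 bears the methyl group. Two bonds form, C4-C6 and C9-C5, and the product has a double bond between C1 and C7, while C6-C5, C4-C1 and C7-C9 drop to single bonds.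

The forecaster reasoned that C4 and C9 would be the two ends of the four-carbon unit. It reasoned that C4 and C6 should be the harder pair to bring together because C4 becomes a fully substituted carbon and C6 carries the methyl group. The forecaster expected C4-C6 to be still long at the transition state. It argued that the ring oxygen should lend C9 electron density, which is probably mistaken, since that oxygen's lone pair enriches C7 and C4 instead and C9 is the electron-poor end. It expected the chlorine to polarize the alkene and C9 to be the more reactive end toward C5. The forecaster concluded that C9-C5 should be the shorter of the two.

The forecaster thought that a ring holding the four carbons in place would help. It judged that the chlorine and the methyl group would activate the alkene only weakly. It expected further costs from the pyrone giving up its ring electron system and from joining two molecules into one. The forecaster reasoned that these costs would add up to the free-energy barrier. The forecaster judged that the transition state should be central because one bond would be partly formed and the other still long.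

Now to the calculation. For everything that comes now, the level is ωB97M-V/def2-TZVP//B3LYP-D3(BJ)/def2-SVP in the gas phase and the energies are given in free energy (low modes after Grimme, 1 M), unless something else is named; a barrier is counted from the separated molecules. On the orbital side, the gap from the HOMO of partner B to the LUMO of partner A at B3LYP-D3(BJ)/def2-SVP, 4.3 eV, is smaller than the gap from the HOMO of partner A to the LUMO of partner B at B3LYP-D3(BJ)/def2-SVP, 7.0 eV. The energy of the climb splits into bending each molecule and the contact between the bent pair: the 24.3 kcal/mol of electronic energy to distort partner A, the 15.3 kcal/mol of electronic energy to distort partner B and the electronic interaction energy of -22.5 kcal/mol between them add up to the barrier of 17.1 kcal/mol in electronic energy above the separated molecules at B3LYP-D3(BJ)/def2-SVP in the gas phase. In the terms that count for the whole step, the molecules face a barrier in free energy (low modes after Grimme, 1 M) above the separated molecules at ωB97M-V/def2-TZVP//B3LYP-D3(BJ)/def2-SVP in the gas phase that comes to 35.3 kcal/mol. The blind forecast of 32.0 kcal/mol for the barrier in free energy (low modes after Grimme, 1 M) above the separated molecules at ωB97M-V/def2-TZVP//B3LYP-D3(BJ)/def2-SVP in the gas phase lies 3.3 kcal/mol under the calculated value. Across the step as a whole, the computed balance is a reaction energy of -14.1 kcal/mol in free energy (low modes after Grimme, 1 M) between the separate, relaxed molecules of the two sides at ωB97M-V/def2-TZVP//B3LYP-D3(BJ)/def2-SVP in the gas phase.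

Next come the new bonds themselves. The optimised structure has a C4-C6 distance of 2.29 Å at the transition state. The forecast of 2.36 Å for C4-C6 is 0.07 Å longer than the calculated value and counts as a hit. The other new bond comes in with a C9-C5 distance of 2.12 Å. The forecast of 2.15 Å for C9-C5 is 0.03 Å longer than the calculated value and counts as a hit. For scale, the finished bonds have a C4-C6 distance of 1.57 Å at the product end of the path and a C9-C5 distance of 1.54 Å.

How far has the bonding come at the top of the climb? The bond orders are of Wiberg's kind, in the IAO basis and the charges are IAO charges, at B3LYP-D3(BJ)/def2-SVP. Inside the pyrone ring the calculation has a C1-C7 bond order of 1.53 at the transition state, a C4-C1 bond order of 1.29 and a C7-C9 bond order of 1.30. The alkene carbons show a C6-C5 bond order of 1.42. The two new bonds show a C4-C6 bond order of 0.34 and a C9-C5 bond order of 0.43. C4-C6 stands at 37% of its change in bond order, and C9-C5 stands at 44% of its change in bond order. The two forming bonds have made 40% of their change in bond order on average. The blind forecast that the transition state would be central holds: this is a central transition state.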